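Let us start with what sits on the reacting carbons in `c1coc(/[CH:7]=[CH:5]/[CH:8]=[CH2:9])c1.O=C[C:3](F)=[CH2:2]>>O=C[C@@:3]1(F)[CH2:9][CH:8]=[CH:5][C@H:7](c2ccco2)[CH2:2]1`. C7 carries a furan ring and is double-bonded to C5; C5 is joined to C8, which is double-bonded to the methylene end C9. C3 carries a fluorine atom and a formyl group and is double-bonded to C2, the other methylene end. The step drawn here, read from left to right, is a Diels-Alder reaction. The new bonds are C9-C3 and C7-C2, so a ring of six carbons closes. C8-C5 rises to a double bond, while C9-C8, C5-C7 and C3-C2 each drops to a single bond. The transition state in the calculation is exo, and its reacting atoms form a ring of six atoms.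

How high is that saddle point, and how does the number change with the kind of energy and with the place we count from? Our convention for now: what follows is electronic energy at ωB97M-V/def2-TZVP on geometries from B3LYP-D3(BJ)/def2-SVP in the gas phase, with each barrier counted from the separated molecules, wherever nothing else is named. The calculation gives an 18.6 kcal/mol barrier at ωB97M-V/def2-TZVP//B3LYP-D3(BJ)/def2-SVP in the gas phase, in electronic energy, above the separated molecules.

Now we go through the kinds of energy one at a time. Zero-point energy is the vibrational energy that a molecule keeps even in its lowest vibrational state. With zero-point energy in the count, we write a 20.2 kcal/mol barrier at ωB97M-V/def2-TZVP//B3LYP-D3(BJ)/def2-SVP in the gas phase, in electronic energy with zero-point energy, above the separated molecules. Enthalpy comes next, and here we have a 19.5 kcal/mol barrier at ωB97M-V/def2-TZVP//B3LYP-D3(BJ)/def2-SVP in the gas phase, in enthalpy, above the separated molecules. Free energy brings us to a 33.4 kcal/mol barrier at ωB97M-V/def2-TZVP//B3LYP-D3(BJ)/def2-SVP in the gas phase, in free energy (harmonic, 1 atm), above the separated molecules. Treating the low modes after Grimme, we reach a 34.2 kcal/mol barrier at ωB97M-V/def2-TZVP//B3LYP-D3(BJ)/def2-SVP in the gas phase, in free energy (low modes after Grimme, 1 atm), above the separated molecules. The standard state comes last: we have a 31.5 kcal/mol barrier at ωB97M-V/def2-TZVP//B3LYP-D3(BJ)/def2-SVP in the gas phase, in free energy (harmonic, 1 M), above the separated molecules for the harmonic treatment and a 32.3 kcal/mol barrier at ωB97M-V/def2-TZVP//B3LYP-D3(BJ)/def2-SVP in the gas phase, in free energy (low modes after Grimme, 1 M), above the separated molecules with the low modes after Grimme.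

Now the starting point of the count. Up to here we stand on the separated molecules, and the two partners also form a complex at the reactant end of the path. With that complex as the zero, the calculation has a 19.3 kcal/mol barrier at ωB97M-V/def2-TZVP//B3LYP-D3(BJ)/def2-SVP in the gas phase, in electronic energy, above the complex of the two partners. In free energy, the same zero gives a 23.7 kcal/mol barrier at ωB97M-V/def2-TZVP//B3LYP-D3(BJ)/def2-SVP in the gas phase, in free energy (harmonic, 1 atm), above the complex of the two partners. Counted from the complex of the two partners the barrier in electronic energy at B3LYP-D3(BJ)/def2-SVP in the gas phase is 2.4 kcal/mol higher than counted from the separated molecules. Keep basis-set superposition in mind: with a double-zeta basis, partners that sit close use each other's basis functions, so the complex and the saddle point both come out a few kcal/mol too low relative to the separated molecules.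

Where does the step lead? The step has a reaction energy of -30.8 kcal/mol at B3LYP-D3(BJ)/def2-SVP in the gas phase, in electronic energy, between the minima at the two ends of the path. The path has a reaction energy of -38.7 kcal/mol at ωB97M-V/def2-TZVP//B3LYP-D3(BJ)/def2-SVP in the gas phase, in electronic energy, between the minima at the two ends of the path.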